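`C[CH:8](/[C:3](N)=[NH+]\[CH-:5]O)[CH3:9]`

Student: What happens when the methyl carbon C9 of `C[CH:8](/[C:3](N)=[NH+]\[CH-:5]O)[CH3:9]` changes partners, and how high is the barrier?

Tutor: Let us begin with a forecaster who saw only the drawn structures and none of the calculated values. The forecaster pictured the step as an internal methyl transfer. It reasoned that the carbanionic carbon would act as the attacking centre on the methyl carbon. It thought that the growing carbon-carbon double bond would take up the electrons released on the other side. The forecaster argued that an alkyl group should be a reluctant migrating group, since the methyl carbon would have to become five-coordinate. The forecaster also judged the charge-separated reactant to be rich in energy and the neutral product to be poor in it, so that the step should release a great deal of energy. It reasoned that the cancelling of charge would begin as soon as the lone pair engaged the methyl group. The forecaster concluded that the barrier should be moderate for an alkyl shift. The forecaster expected an early transition state, and it expected the forming bond to be still long and the breaking bond only a little stretched.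

Now to what anyone can read off the drawings. The reactant carries a formal positive charge on the nitrogen between C3 and C5 and a formal negative charge on C5, which also bears the hydroxyl group. C8 is bonded to C3 and to the methyl carbon C9. The product is `C/[CH:8]=[C:3](\N)N[CH:5](O)[CH3:9]`, a single molecule drawn with no formal charges. Between the two pictures C9-C8 breaks and C5-C9 forms. C3-C8 rises to a double bond, and the double bond between C3 and the positively charged nitrogen drops to a single bond. The reacting atoms C9, C8, C3, the nitrogen and C5 make a ring of five atoms at the transition state.

For the geometry there, the calculation gives lengths of 2.10 Å for C9-C8 and 2.37 Å for C5-C9 at the transition state. A word on terms: by bond order is meant the Wiberg bond order in the IAO basis, by charge the IAO charge, at B3LYP-D3(BJ)/def2-SVP on the data set's geometries. The calculation finds C9-C8 with a bond order of 0.53 at the transition state and C5-C9 with a bond order of 0.38. Beside them stands C3-C8 with a bond order of 1.34. On how far each has changed: C9-C8 stands at 47% of its change in bond order, and C5-C9 stands at 37% of its change in bond order. For the pair, on average the two forming and breaking bonds stand at 42% of their change in bond order. The methyl carbon appears as C9 with a charge of -0.47 e, flanked by C5 with a charge of 0.05 e and C8 with a charge of -0.13 e.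

Your second question needs energies, and these need a convention: the level is B3LYP-D3/TZVP in the gas phase and the energies are given in electronic energy, unless something else is named; a barrier is counted from the reactant as the data set optimised it on its own. Bond orders and charges are ours, at B3LYP-D3(BJ)/def2-SVP on the geometries of the RGD1 data set; the energies are that set's own, at B3LYP-D3/TZVP; the set assigned the saddle point to this reaction with a trained classifier, and it reports no path followed from it at a DFT level. The data set lists this step in the opposite direction: the side told here as the reactant is the one that it lists as the product, and the barrier told here is counted from the data set's own energies of the saddle point and of that side. The calculation gives a barrier of 41.7 kcal/mol in electronic energy at B3LYP-D3/TZVP in the gas phase (above the reactant as the data set optimised it on its own). Between the two sides it gives a -40.1 kcal/mol reaction energy in electronic energy at B3LYP-D3/TZVP in the gas phase (between the molecules of the two sides, each as the data set optimised it on its own). For the way back it gives a reverse barrier of 81.8 kcal/mol in electronic energy at B3LYP-D3/TZVP in the gas phase (above the product as the data set optimised it on its own).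

Now we can go through the forecast item by item. On the breaking bond: the blind forecast of 2.05 Å for C9-C8 at the transition state is 0.05 Å shorter than the calculated value and counts as a hit. On the forming bond: the forecast of 2.30 Å for C5-C9 is 0.07 Å shorter than the calculated value and counts as a hit. On the character of the saddle point: the blind forecast that the transition state would be early does not hold: this is a central transition state. On the height: the blind forecast of 28.0 kcal/mol for the barrier in electronic energy at B3LYP-D3/TZVP in the gas phase (above the reactant as the data set optimised it on its own) lies 13.7 kcal/mol under the calculated value.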